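`C[C:7](C)(c1cc(F)cc(F)c1)[c:9]1[n:4][o:2][c:1](=O)[o:6]1`

Next to the reacting ring stands C7, a carbon that carries two methyl groups and a phenyl ring with two fluorine atoms, each meta to the phenyl carbon bonded to C7. The step as drawn is `C[C:7](C)(c1cc(F)cc(F)c1)[c:9]1[n:4][o:2][c:1](=O)[o:6]1>>C[C:7](C)(c1cc(F)cc(F)c1)[N:4]=[C:9]=[O:6].O=[C:1]=[O:2]`. The step drawn here, read from left to right, is a loss of carbon dioxide from a dioxazolone to an isocyanate (the Lossen type). On the left stands a single molecule, `C[C:7](C)(c1cc(F)cc(F)c1)[c:9]1[n:4][o:2][c:1](=O)[o:6]1`. Its five-membered ring runs from C9 through N4, O2, C1 and O6 and back to C9. C9 is the ring carbon that holds C7, and its neighbours in the ring are N4 and O6. C1 is the other ring carbon; it lies between O2 and O6 and carries a carbonyl oxygen outside the ring. N4 and O2 are bonded directly to each other. On the right stand two molecules. One is the isocyanate `C[C:7](C)([N:4]=[C:9]=[O:6])c1cc(F)cc(F)c1`, in which N4 is bonded to C7 and the atoms N4, C9 and O6 form a row joined by two double bonds. The other is carbon dioxide, `O=[C:1]=[O:2]`, built from C1, O2 and the carbonyl oxygen of the ring. One bond is new: C7-N4 forms. Three are gone: C7-C9 breaks, N4-O2 breaks and C1-O6 breaks. C7 passes from C9 to N4. C9-O6 rises to a double bond, and O2-C1 rises to a double bond. The comparison is of electronic energies in the gas phase; each reaction energy is taken between the separate, relaxed molecules of the two sides; both levels are run on one set of geometries, from B3LYP-D3(BJ)/def2-SVP. For this step the calculation gives a reaction energy of -42.1 kcal/mol at B3LYP-D3(BJ)/def2-SVP and of -46.6 kcal/mol at B3LYP-D3(BJ)/def2-TZVP; the shift is -4.5 kcal/mol. For this class (256 counted steps), the same change of level shifts the reaction energy by -3.9 kcal/mol in the median, by -4.5 kcal/mol to -3.5 kcal/mol in eight of ten; this step, one of those counted, lies at the lower end of that span. For a further step of this class, take 3.9 kcal/mol off its reaction energy at B3LYP-D3(BJ)/def2-SVP to estimate the one at B3LYP-D3(BJ)/def2-TZVP, allowing 0.6 kcal/mol, that span's farthest reach from its median; what the margin covers is the shift's spread among the counted steps, not the error of either level. Worked on this step, -42.1 kcal/mol less 3.9 kcal/mol makes -46.0 kcal/mol, where B3LYP-D3(BJ)/def2-TZVP gives -46.6 kcal/mol; 0.6 kcal/mol apart, inside the margin.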